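Start with what is drawn. In `CC(=O)[N-:1][N+:3](C)=[CH2:8]` the negatively charged N1 bears an acetyl group, the positively charged N3 bears a methyl group, and C8 is a terminal methylene carbon. In `N#C[CH:4]=[CH2:7]` the cyano group sits on C4, while C7 is an unsubstituted methylene end. The bond C8-C4 forms and the bond N1-C7 forms, giving `CC(=O)N1C[C@H](C#N)CN1C`, whose ring has five atoms. The transition state has the exo shape.

How high would the climb be? The forecaster reasoned that the acetyl group spreads the negative charge and should dampen the reactivity of its molecule. It thought that the cyano group polarizes the alkene and should make it a willing partner. From these two effects it expected a moderate climb.

What of the reaction energy? The forecaster argued that two pi bonds would be traded for two sigma bonds in an unstrained ring, and that the lost stabilization by the acetyl group would take away only a part of the release.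

Now the numbers need a convention: barriers are counted from the separated molecules; unless something else is named they are given in electronic energy, in the gas phase, at ωB97M-V/def2-TZVP//B3LYP-D3(BJ)/def2-SVP. The saddle point then shows a barrier in electronic energy above the separated molecules at ωB97M-V/def2-TZVP//B3LYP-D3(BJ)/def2-SVP in the gas phase that comes to 7.1 kcal/mol. On the height of the climb, the blind forecast of 15.0 kcal/mol for the barrier in electronic energy above the separated molecules at ωB97M-V/def2-TZVP//B3LYP-D3(BJ)/def2-SVP in the gas phase lies 7.9 kcal/mol over the calculated value. The ring closure comes with a reaction energy in electronic energy between the separate, relaxed molecules of the two sides at ωB97M-V/def2-TZVP//B3LYP-D3(BJ)/def2-SVP in the gas phase that comes to -48.4 kcal/mol. The blind forecast of -38.0 kcal/mol for the reaction energy in electronic energy between the separate, relaxed molecules of the two sides at ωB97M-V/def2-TZVP//B3LYP-D3(BJ)/def2-SVP in the gas phase lies 10.4 kcal/mol over the calculated value.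

Which number appears when the kind of energy changes? With vibrations included, going from electronic energy to electronic energy with zero-point energy at B3LYP-D3(BJ)/def2-SVP in the gas phase raises the barrier, counted from the separated molecules, by 1.6 kcal/mol. One kind further, going from electronic energy to enthalpy at B3LYP-D3(BJ)/def2-SVP in the gas phase moves the barrier, counted from the separated molecules, by 0.9 kcal/mol, which counts as about the same. The same saddle point also has a barrier in free energy (harmonic, 1 atm) above the separated molecules at ωB97M-V/def2-TZVP//B3LYP-D3(BJ)/def2-SVP in the gas phase that comes to 21.5 kcal/mol. With the low modes treated otherwise, the calculation yields a barrier in free energy (low modes after Grimme, 1 atm) above the separated molecules at ωB97M-V/def2-TZVP//B3LYP-D3(BJ)/def2-SVP in the gas phase that comes to 21.7 kcal/mol. The standard state of a free energy for dissolved species fixes every species at a concentration of one mole per litre in place of a pressure of one atmosphere. On that footing stands a barrier in free energy (harmonic, 1 M) above the separated molecules at ωB97M-V/def2-TZVP//B3LYP-D3(BJ)/def2-SVP in the gas phase that comes to 19.7 kcal/mol.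

From where is the count taken? The two partners can first form a complex, and from it the computed climb is a barrier in electronic energy above the complex of the two partners at ωB97M-V/def2-TZVP//B3LYP-D3(BJ)/def2-SVP in the gas phase that comes to 7.9 kcal/mol. At the level of the geometry, counted from the complex of the two partners the barrier in electronic energy at B3LYP-D3(BJ)/def2-SVP in the gas phase is 2.6 kcal/mol higher than counted from the separated molecules. One caution: in a basis of this size each partner borrows the other's basis functions once the two are close, which lowers the complex and the transition state by a few kcal/mol against the separated molecules (basis-set superposition).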